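The reaction as drawn is `CC(C)(C)[C:5]#[N+:6][CH2-:1].FC(F)(F)[C:8]#[CH:3]>>CC(C)(C)[C:5]1=[N:6][CH2:1][CH:3]=[C:8]1C(F)(F)F`. What sits on the reacting atoms? In `[CH2-:1][N+:6]#[C:5]C(C)(C)C` a tert-butyl group is bonded to C5, and C5 is triply bonded to N6, which bears a formal positive charge. N6 also carries the methylene end C1, which bears a formal negative charge. In `[CH:3]#[C:8]C(F)(F)F` the trifluoromethyl group stands on C8, and C8 is triply bonded to C3, the terminal carbon with its one hydrogen.

Which atoms meet? The chain C5, N6, C1 offers two ends, C5 and C1. The triple bond of the alkyne offers two ends as well, C8 and C3. The product joins C5 to C8 and C1 to C3, so the carbon with the tert-butyl group meets the carbon with the trifluoromethyl group, and the methylene end meets the terminal carbon.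

Which bonds change as drawn? Two bonds form: C5-C8 and C1-C3. No bond breaks. The triple bond C5-N6 drops to a double bond. The triple bond C8-C3 drops to a double bond.

What does the product look like? The structure `CC(C)(C)[C:5]1=[N:6][CH2:1][CH:3]=[C:8]1C(F)(F)F` is a ring of five atoms: C5, N6, C1, C3 and C8. C5 keeps the tert-butyl group and is double-bonded to N6. C8 keeps the trifluoromethyl group and is double-bonded to C3, which keeps its hydrogen. C1 is a methylene group between N6 and C3. The formal charges on N6 and C1 are gone.

No structure was relaxed in a solvent: each number there rests on single points at the gas-phase geometries and is set against the gas phase; energies are electronic, at B3LYP-D3(BJ)/def2-SVP, the barrier counted from the complex of the two partners; 0.5 kcal/mol or less counts as about the same. For this step the calculation gives a barrier of 2.7 kcal/mol in the gas phase. At the saddle point the reacting atoms C1, N6, C5, C8 and C3 form a ring of five atoms.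

With the conductor-like model, acetonitrile lowers the barrier by 0.2 kcal/mol; toluene lowers it by 0.1 kcal/mol: both count as about the same as in the gas phase. With SMD, acetonitrile lowers the barrier by 0.1 kcal/mol; toluene lowers it by 0.1 kcal/mol: both count as about the same as in the gas phase. Which of the two continuum models is used, the conductor-like one or SMD, moves the barrier by no more than 0.5 kcal/mol for either solvent.

Charges are IAO charges. The labelled atoms are the methylene carbon C1, the nitrogen N6, the carbon C5 that bears the tert-butyl group, the terminal alkyne carbon C3 and the alkyne carbon C8 that bears the trifluoromethyl group; at them C5-C8 and C1-C3 form, C5-N6 drops to a double bond and C8-C3 drops to a double bond. Signs aside, the labelled atoms bear about as much charge at the transition state as at the reactant end of the path. Of every 100 steps computed alike whose labelled atoms bear about as much charge, signs aside, at the transition state, acetonitrile in the conductor-like model lowers the barrier in 54, leaves it about the same in 33 and raises it in 13: this step is one of the 33 with about the same barrier; in SMD acetonitrile leaves this step's barrier about the same.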